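`C[C:9]#[N+:3][CH2-:4].c1ccc([C:2]#[CH:6])nc1>>C[C:9]1=[N:3][CH2:4][CH:6]=[C:2]1c1ccccn1`

`C[C:9]#[N+:3][CH2-:4].CC[C:2]#[CH:6]>>CC[C:2]1=[CH:6][CH2:4][N:3]=[C:9]1C`

Read from left to right, both reactions drawn here are of one class: each is a 1,3-dipolar cycloaddition of a nitrile ylide to an alkyne.

The nitrile ylide is the same partner in the 2-pyridyl member and the ethyl member: a chain of C9, N3 and C4, with a methyl group on C9, a triple bond from C9 to N3, a positive charge on N3, and a methylene end, C4, carrying the negative charge. The other partner in each is an alkyne with a hydrogen on C6 and the varied group on C2. Two bonds form in both reactions, C9-C2 and C4-C6, and no bond breaks as drawn. C2-C6 starts as a triple bond and is a double bond in the product; the carbon-nitrogen triple bond of the ylide likewise becomes a double bond. The one change is the group on C2. In the 2-pyridyl member it is a pyridine ring, attached through the ring carbon next to the ring nitrogen; in the ethyl member it is a two-carbon chain. Either group sits directly on an atom that gains a new bond. Each product is a five-membered ring holding one nitrogen, one carbon-nitrogen double bond, one carbon-carbon double bond and one methylene. There, C9 keeps its methyl group and C2 keeps the 2-pyridyl or ethyl group.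

Which barrier is the lower is said only for gaps over 1.0 kcal/mol; both members' barriers are counted from the separated molecules; all barriers here are electronic energies in the gas phase; one set of geometries, from B3LYP-D3(BJ)/def2-SVP, serves both levels.

The 2-pyridyl member comes to a barrier of 5.0 kcal/mol at M06-2X/def2-TZVP, the ethyl member to one of 9.2 kcal/mol; the gap is 4.2 kcal/mol, and the lower barrier is the 2-pyridyl member's.

At ωB97M-V/def2-TZVP one finds a barrier of 4.8 kcal/mol for the 2-pyridyl member and of 8.8 kcal/mol for the ethyl member; the 2-pyridyl member's is the lower by 4.0 kcal/mol.

The 2-pyridyl member's barrier moves by -0.2 kcal/mol from M06-2X/def2-TZVP to ωB97M-V/def2-TZVP, the ethyl member's by -0.4 kcal/mol; taken as the ethyl member's barrier less the 2-pyridyl member's, the gap is +4.2 kcal/mol at M06-2X/def2-TZVP and +4.0 kcal/mol at ωB97M-V/def2-TZVP, a move of 0.2 kcal/mol.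

For the 327 pairs counted in this class, which 302 reactions make up, a single barrier moves by a median of 0.4 kcal/mol, the gap of a pair by a median of 0.2 kcal/mol, signs left aside; eight of ten gaps stay within 0.3 kcal/mol; taken over the 203 pairs whose gap is called at M06-2X/def2-TZVP: the same order at ωB97M-V/def2-TZVP in 195, the other order in none, too close to call in 8; this pair is among those counted.

For a further pair of this class, the gap at M06-2X/def2-TZVP stands for the gap at ωB97M-V/def2-TZVP, give or take 0.3 kcal/mol in eight cases of ten; a single barrier is another matter: its median move, 0.4 kcal/mol, is at least twice the gap's, 0.2 kcal/mol; none of these numbers says how accurate either level is.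

The gap of this pair moves by 0.2 kcal/mol, which lies within the 0.3 kcal/mol that covers eight cases of ten; and the order stands: the lower barrier is the 2-pyridyl member's at M06-2X/def2-TZVP and at ωB97M-V/def2-TZVP.

How often such an estimate holds was counted on some computed cases of the class; for further cases it may hold less often.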